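`Cl[C:5]([CH:2]=[CH2:6])=[CH2:7].COC(=O)[C:9](Cl)=[CH2:1]`

Six atoms make up the ring in which the bonds change: C6, C2, C5 and C7 from one molecule, C1 and C9 from the other. One partner is the diene `[CH2:6]=[CH:2][C:5](=[CH2:7])Cl`, a chain of four carbons in the order C7, C5, C2, C6, with a double bond at each end of the chain and a single bond in the middle. C7 and C6 are its methylene ends, C2 carries one hydrogen, and C5 carries a chlorine atom. The other partner is the alkene `[CH2:1]=[C:9](Cl)C(=O)OC`. Its methylene end is C1, and its other alkene carbon, C9, carries both a chlorine atom and a methyl ester group, attached through the carbonyl carbon. Both substituents of the alkene thus sit on one reacting atom, and the one substituent of the diene sits on an inner carbon. The whole change is `Cl[C:5]([CH:2]=[CH2:6])=[CH2:7].COC(=O)[C:9](Cl)=[CH2:1]>>COC(=O)[C@:9]1(Cl)[CH2:6][CH:2]=[C:5](Cl)[CH2:7][CH2:1]1`. Two bonds form and close the ring: C6-C9 forms between the diene end next to C2 and the substituted alkene carbon, and C7-C1 forms between the diene end on C5 and the alkene methylene. In the same step, C2-C5 rises to a double bond, C6-C2 drops to a single bond, C5-C7 drops to a single bond, and C9-C1 drops to a single bond. The transition state is exo, with the diene s-cis. The product `COC(=O)[C@:9]1(Cl)[CH2:6][CH:2]=[C:5](Cl)[CH2:7][CH2:1]1` is a cyclohexene that holds every atom of both reactants. Its ring runs C9, C6, C2, C5, C7, C1 and back to C9. C9 is now a ring stereocentre carrying the chlorine atom and the methyl ester group. C5 keeps its chlorine atom and is an alkene carbon of the ring, with C2 as its partner. C6, C7 and C1 are ring methylene groups. Two ring atoms lie between C9 and C5 on either path around the ring.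

For this reaction's class there is a card, counted over 38 reactions that we computed ourselves; as drawn, each is a Diels-Alder reaction, and each has a path that joins its two ends; all of them are computed here along the path that puts the dienophile's carbonyl, cyano or nitro group exo (away from the diene's inner carbons) and places the carbon that bears it 1,4 to the diene's substituted carbon on the new ring, and pair a 2-substituted open-chain diene with a 1,1-disubstituted alkene. At ωB97M-V/def2-TZVP//B3LYP-D3(BJ)/def2-SVP in the gas phase, all energies are electronic; a barrier counts from the separated molecules. Eight of ten barriers of the card lie between 14.9 kcal/mol and 18.5 kcal/mol; the median is 16.8 kcal/mol. With each member left out in turn, the median of the others misses its barrier by 1.4 kcal/mol on the mean and comes within two kcal/mol for 82% of them. For this reaction the estimate, the median of the other members, is 16.6 kcal/mol. Computed for this reaction itself, the barrier is 17.6 kcal/mol. Against the card's middle eight tenths this barrier lies inside the span. The estimate is 1.0 kcal/mol too low; this miss is about as large as the card's mean error, 1.4 kcal/mol. At the saddle point, C6-C9: between 2.51 Å and 2.79 Å in eight of ten of the card's reactions, 2.62 Å by the card's estimate, 2.60 Å in the calculation; C7-C1: between 1.99 Å and 2.09 Å in eight of ten of the card's reactions, 2.04 Å by the card's estimate, 2.03 Å in the calculation. The saddle point is early, judged by how far the bond changes have come.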